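`CCc1cc[c:1]([N:3]=[N+:8]=[N-:5])[n:2]c1`

One bond has to be made in this step: N2-N5 forms, and it joins the ring nitrogen N2 to the terminal azide nitrogen N5, while C1-N3, a single bond as drawn in the starting material, gains double-bond character. The drawn structures mark no bond as breaking. The starting material is `CCc1ccc(N=[N+]=[N-])nc1`, a single molecule whose two reacting ends belong to the same structure; with labels it is `CCc1cc[c:1]([N:3]=[N+:8]=[N-:5])[n:2]c1`.

C1 is the ring carbon bonded to N2, and it carries the azide group through N3. From N3 the chain runs to N8 and on to N5, three nitrogens in a row, drawn with a formal positive charge on N8 and a formal negative charge on N5. The azide group therefore sits directly next to the ring nitrogen. The ring neighbour of N2 on its far side from C1 is a carbon bearing hydrogen, and that carbon is joined to the ring carbon that holds the ethyl group. The ethyl group thus stands on neither C1 nor N2, and on neither atom's immediate ring neighbour.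

The product is `CCc1ccc2nnnn2c1`, with labels `CCc1cc[c:1]2[n:3][n:8][n:5][n:2]2c1`. It has two fused rings: a five-membered ring of one carbon and four nitrogens, and a six-membered ring of five carbons and one nitrogen. Both rings contain C1 and N2, and N3, N8 and N5 complete the five-membered ring. The product is drawn with formal charges on none of its atoms. The ethyl group stays on its original carbon, now a member of the six-membered ring.

For this reaction's class there is a card, counted over 53 reactions that we computed ourselves; as drawn, each is an azide-tetrazole ring closure, and each has a path that joins its two ends; all of them start from a 2-azidopyridine with a group at position 5. A barrier counts from the minimum at the reactant end of the path; all energies are electronic, at ωB97M-V/def2-TZVP//B3LYP-D3(BJ)/def2-SVP in the gas phase. From 19.9 kcal/mol to 20.5 kcal/mol run the middle eight tenths of the card's barriers; the median of all is 20.2 kcal/mol. With each member left out in turn, the median of the others misses its barrier by 0.2 kcal/mol on the mean and comes within two kcal/mol for 100% of them. The card's estimate for this reaction, made without it, comes to 20.2 kcal/mol. Computed for this reaction itself, the barrier is 19.9 kcal/mol. Among the card's barriers this one lies at the lower edge of the span that holds eight of ten. The estimate came out 0.3 kcal/mol too high, a miss about as large as the card's mean error of 0.2 kcal/mol. At the saddle point, for N2-N5 eight of ten of the card's reactions have 1.97 Å to 1.98 Å, the card estimates 1.98 Å, and the calculation gives 1.98 Å. The saddle point is early, judged by how far the bond changes have come.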